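Start with what hangs on the reacting atoms. The azide `C[N:9]=[N+:8]=[N-:5]` is methyl azide: a methyl group sits on N9, and the chain of three nitrogens runs on through N8, which carries the formal positive charge, to N5, which carries the formal negative charge and has no group on it. The alkyne `c1cncc(C[C:1]#[CH:3])c1` has a terminal triple bond. C3 carries a hydrogen and C1 carries a methylene group. That methylene is the only link between the triple bond and a pyridine ring, and it is attached to the ring carbon two atoms along from the ring nitrogen. Each molecule has two different ends, and the drawing pairs them one way: N9-C1 forms at the carbon with the methylene group, N5-C3 forms at the carbon with the hydrogen, and no bond breaks. The triple bond between C1 and C3 is gone from the drawn product. The product `C[n:9]1[n:8][n:5][cH:3][c:1]1Cc1cccnc1` has a new five-membered ring of three nitrogens and two carbons. In that ring N9 bears the methyl group, C1 bears the methylene group, and C3 bears the hydrogen, while N5 carries a bond to C3 in place of its formal charge.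

This reaction's class has a card (the numbers of one class's reactions, counted together), which rests on 52 reactions of our own computing; each is, as drawn, a 1,3-dipolar cycloaddition of an azide to an alkyne; without exception they pair an azide with a terminal alkyne; of each the card counts the path that bonds the substituted carbon of the alkyne to the substituted nitrogen of the azide. What changes across the card's reactions: the group on the azide's nitrogen and the group on the methylene carbon beside a terminal triple bond; apart from that they are drawn alike. At ωB97M-V/def2-TZVP//B3LYP-D3(BJ)/def2-SVP in the gas phase, all energies are electronic; a barrier counts from the separated molecules. 18.0 kcal/mol is the card's median barrier, and 16.4 kcal/mol to 19.3 kcal/mol holds eight of ten of its barriers. The card's test on itself: each member is left out in turn and given the median of the others; the mean absolute error is 1.1 kcal/mol, and 88% of the estimates lie within two kcal/mol. The other members' median gives this reaction 18.0 kcal/mol. 18.1 kcal/mol is the barrier from this reaction's own calculation. This reaction's barrier falls inside the span of eight of ten of the card's barriers. By 0.1 kcal/mol the estimate is too low: a miss smaller than the card's mean error, 1.1 kcal/mol. At the saddle point, for N9-C1 eight of ten of the card's reactions have 2.20 Å to 2.25 Å, the card estimates 2.23 Å, and the calculation gives 2.23 Å; for N5-C3 eight of ten of the card's reactions have 2.10 Å to 2.16 Å, the card estimates 2.12 Å, and the calculation gives 2.11 Å. N9-C1 is the longer of the two forming bonds in the card's estimate and in the calculation alike.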